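`C[CH:7](C)[C@@H:9](c1ccccc1)[O:8][CH:1]=[O:2]>>C[C:7](C)=[CH:9]c1ccccc1.[O:8]=[CH:1][OH:2]`

`C[CH:7](C)[C@@H:9](C=O)[O:8][CH:1]=[O:2]>>C[C:7](C)=[CH:9]C=O.[O:8]=[CH:1][OH:2]`

Read from left to right, both reactions drawn here are of one class: each is an ester pyrolysis (syn elimination of an acid from a carboxylic or carbonic ester).

The phenyl member and the formyl member share one reacting core, a formate ester. In this core, O8 links the ester carbon C1 to C9, and C1 carries the carbonyl oxygen O2. C9 is bonded to C7, a carbon that bears two methyl groups and the hydrogen H7. The same atoms react in both members. O2 takes up H7 from C7: H7-O2 forms and H7-C7 breaks. C9-O8 breaks in the same step. C7-C9 rises to a double bond, O8-C1 rises to a double bond, and C1-O2 drops to a single bond. At the transition state, H7, O2, C1, O8, C9 and C7 form a ring of six atoms. The one group that is changed stands directly on C9, a reacting atom whose bond to O8 breaks: a phenyl ring in the phenyl member, a formyl group in the formyl member. Each member gives formic acid, built from O8, C1, O2 and H7. The other product is an alkene with two methyl groups on C7, and the changed group stays on C9.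

Both media use one set of geometries, optimised in the gas phase; at 1.0 kcal/mol or less a gap counts as too close to call; electronic energy and the level B3LYP-D3(BJ)/def2-SVP apply to every barrier here; the two barriers have the same kind of zero: the reactant at its lowest located minimum.

In the gas phase the barrier is 46.1 kcal/mol for the phenyl member and 50.0 kcal/mol for the formyl member: the phenyl member has the lower barrier, by 3.9 kcal/mol.

The barriers in a conductor-like polarizable continuum model of acetonitrile are 44.3 kcal/mol for the phenyl member and 49.6 kcal/mol for the formyl member; the gap is 5.3 kcal/mol, and the lower barrier is the phenyl member's.

The change from the gas phase to the conductor-like model of acetonitrile moves the phenyl member's barrier by -1.8 kcal/mol and the formyl member's by -0.4 kcal/mol: the gap (the formyl member's barrier less the phenyl member's) goes from +3.9 kcal/mol to +5.3 kcal/mol and so moves by 1.4 kcal/mol.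

Among 195 counted pairs that 216 reactions of the class form, by size, the median move is 0.6 kcal/mol for a barrier and 0.6 kcal/mol for a gap, and eight gaps of ten move by 1.4 kcal/mol or less; among the 136 pairs with a called gap in the gas phase the order is the same in the conductor-like model of acetonitrile for 129, the other way round for none and too close to call for 7; this pair is one of those counted.

Should a further pair of this class come up, the gap in the conductor-like model of acetonitrile is usually found within 1.4 kcal/mol of the gap in the gas phase; a barrier by itself moves by 0.6 kcal/mol in the median, no further than a gap (0.6 kcal/mol); the 1.4 kcal/mol comes from the spread of the gaps' moves and says nothing of the error of the continuum model.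

Worked on this pair: a move of 1.4 kcal/mol, within the allowance of 1.4 kcal/mol; and the order stands: the lower barrier is the phenyl member's in the gas phase and in the conductor-like model of acetonitrile.

How often such an estimate holds was counted on some computed cases of the class; for further cases it may hold less often.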